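Take the groups on the reacting atoms, in the step as drawn: `CS(=O)(=O)[N:7]=[N+:4]=[N-:6].COCC[C:2]#[CH:9]>>COCC[c:2]1[n:6][n:4][n:7](S(C)(=O)=O)[cH:9]1`. N7 carries the methanesulfonyl group, N4 is the middle atom of the azide chain, and N6 is its free end. C2 carries the methoxyethyl chain, and C9 is the terminal alkyne carbon with its hydrogen.

What has to happen? N7-C9 forms and N6-C2 forms, so two new bonds join the two molecules. The product has a five-membered ring. In it the methoxyethyl chain sits on the ring carbon next to N6, and the methanesulfonyl group is still on N7. As drawn, from left to right, this step is a 1,3-dipolar cycloaddition of an azide to an alkyne.

Now, what would you expect before any calculation? The forecaster reasoned that the methanesulfonyl group should withdraw electrons and lower the azide's accepting orbital. It expected a barrier under that of an unactivated alkyl azide with an alkyne, but it also expected one above anything catalysed. It thought that distorting the linear azide and the linear alkyne would be the main cost. The forecaster reasoned that a triple bond traded for a triazole ring with two new sigma bonds would make the step strongly exothermic.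

So how high is the climb? One convention before any number: what follows is electronic energy at ωB97M-V/def2-TZVP on geometries from B3LYP-D3(BJ)/def2-SVP in the gas phase, with each barrier counted from the separated molecules, wherever nothing else is named. For this saddle point, the calculation arrives at a barrier of 21.1 kcal/mol in electronic energy above the separated molecules at ωB97M-V/def2-TZVP//B3LYP-D3(BJ)/def2-SVP in the gas phase. As for that height, the blind forecast of 21.0 kcal/mol for the barrier in electronic energy above the separated molecules at ωB97M-V/def2-TZVP//B3LYP-D3(BJ)/def2-SVP in the gas phase lies 0.1 kcal/mol under the calculated value and counts as a hit.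

Is that the only number you could quote for the same saddle point? Hold the geometries still and vary the level: on the geometries optimised at B3LYP-D3(BJ)/def2-SVP, the saddle point's and those of the minima on both sides, the barrier in electronic energy above the separated molecules in the gas phase comes to 13.8 kcal/mol at B3LYP-D3(BJ)/def2-SVP, 12.2 kcal/mol at B3LYP-D3(BJ)/6-31G(d), 20.0 kcal/mol at ωB97X-D/6-311+G(d,p), 23.7 kcal/mol at ωB97X-D/def2-TZVP and 21.1 kcal/mol at ωB97M-V/def2-TZVP.

How far does each one stand from the level of the geometries themselves? Go through them one at a time. Start here: set against B3LYP-D3(BJ)/def2-SVP, B3LYP-D3(BJ)/6-31G(d)//B3LYP-D3(BJ)/def2-SVP lowers the barrier, counted from the separated molecules, by 1.6 kcal/mol; both barriers are in electronic energy in the gas phase. Next, set against B3LYP-D3(BJ)/def2-SVP, ωB97X-D/6-311+G(d,p)//B3LYP-D3(BJ)/def2-SVP raises the barrier, counted from the separated molecules, by 6.2 kcal/mol; both barriers are in electronic energy in the gas phase. And for the third comparison, set against B3LYP-D3(BJ)/def2-SVP, ωB97X-D/def2-TZVP//B3LYP-D3(BJ)/def2-SVP raises the barrier, counted from the separated molecules, by 9.9 kcal/mol; both barriers are in electronic energy in the gas phase.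

And the surroundings? The calculation also wraps the molecules in two solvents, each through two continuum models. Begin with this one: going from the gas phase to a conductor-like polarizable continuum model of acetonitrile at B3LYP-D3(BJ)/def2-SVP, in electronic energy, raises the barrier, counted from the separated molecules, by 3.2 kcal/mol. Swap the model and going from the gas phase to the SMD (solvation model based on density) continuum model of acetonitrile at B3LYP-D3(BJ)/def2-SVP, in electronic energy, raises the barrier, counted from the separated molecules, by 1.9 kcal/mol. In the other solvent, going from the gas phase to a conductor-like polarizable continuum model of toluene at B3LYP-D3(BJ)/def2-SVP, in electronic energy, raises the barrier, counted from the separated molecules, by 1.9 kcal/mol. Swap the model once more and going from the gas phase to the SMD (solvation model based on density) continuum model of toluene at B3LYP-D3(BJ)/def2-SVP, in electronic energy, moves the barrier, counted from the separated molecules, by 0.6 kcal/mol: the two values count as about the same.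

Where does the step lead? The path has a reaction energy of -59.7 kcal/mol in electronic energy between the minima at the two ends of the path at B3LYP-D3(BJ)/def2-SVP in the gas phase. It also has a reaction energy of -60.7 kcal/mol in electronic energy between the minima at the two ends of the path at ωB97M-V/def2-TZVP//B3LYP-D3(BJ)/def2-SVP in the gas phase. The two sides have a reaction energy of -66.3 kcal/mol in electronic energy between the separate, relaxed molecules of the two sides at ωB97M-V/def2-TZVP//B3LYP-D3(BJ)/def2-SVP in the gas phase. The blind forecast of -62.0 kcal/mol for the reaction energy in electronic energy between the separate, relaxed molecules of the two sides at ωB97M-V/def2-TZVP//B3LYP-D3(BJ)/def2-SVP in the gas phase lies 4.3 kcal/mol over the calculated value.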